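The forecaster saw the structures, the bonds that change, the level and the medium, and it saw no number of the calculation. The reaction as drawn is `C/[C:1](N)=[N:9]/[C:2](C)=[C:4](\C)N>>C[C:1]1(N)[N:9]=[C:2](C)[C:4]1(C)N`. What can anyone read off this? The open chain runs C1, N9, C2, C4, with a double bond between C1 and N9 and another between C2 and C4. C1 bears a methyl group and an amino group, C4 bears the same pair, and C2 bears one methyl group. On the right of the arrow a new C1-C4 bond closes a four-membered ring, C2-N9 rises to a double bond, and both C2-C4 and C1-N9 drop to single bonds. What the drawing leaves open is how high the climb is, how far apart C1 and C4 stand at the top of it, and where that top lies between the two ends.

The forecaster reasoned that this would be an electrocyclic ring closure, with the two ends of the chain joining across C1-C4. The forecaster reasoned that the chain would give up its conjugation and that the new ring would be costly, so the closure should run uphill. The forecaster concluded that the transition state would be late. The forecaster argued that the amino groups would favour the open chain over the ring. The forecaster thought that the methyl groups would add further cost at the transition state. The barrier should then sit in the range of thermal ring closures of this class, pushed a bit upward by these groups. The forecaster expected C1-C4 to stand somewhere between a nonbonded contact and a full bond at that point.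

What does the path itself look like? Energies are about to enter, and for all of them energies are given in electronic energy at B3LYP-D3(BJ)/def2-SVP in the gas phase, unless something else is named, and a barrier is counted from the minimum at the reactant end of the path. How many stages lie between chain and ring? Along the path the bonds change in one stage. How high is the top of that path? The calculation gives a barrier of 48.2 kcal/mol in electronic energy above the minimum at the reactant end of the path at B3LYP-D3(BJ)/def2-SVP in the gas phase. The blind forecast of 42.0 kcal/mol for the barrier in electronic energy above the minimum at the reactant end of the path at B3LYP-D3(BJ)/def2-SVP in the gas phase was 6.2 kcal/mol too low. What does the closure cost once it is complete? The step carries a reaction energy of 16.6 kcal/mol in electronic energy between the minima at the two ends of the path at B3LYP-D3(BJ)/def2-SVP in the gas phase.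

Now the distance between the joining atoms. The optimised structure has C1-C4 measuring 2.19 Å at the transition state. The forecast of 2.15 Å for C1-C4 was 0.04 Å too short, which counts as a hit. The closed ring has C1-C4 measuring 1.61 Å at the product end of the path.

The other three bonds and the charges need a definition of their own: the charges are IAO charges and the bond orders are of Wiberg's kind, in the IAO basis. Has charge moved on the atoms that join? The computed charges give C4 with a charge of 0.06 e at the reactant end of the path and C4 with a charge of 0.06 e at the transition state. The partner atom has C1 with a charge of 0.26 e at the reactant end of the path and C1 with a charge of 0.21 e at the transition state. How far have the bonds changed? The new bond reaches a C1-C4 bond order of 0.41, and C1-C4 has covered 45% of the way to its product bond order. What about the three bonds of the old chain? Here the path shows a C2-C4 bond order of 1.21, a C2-N9 bond order of 1.55 and a C1-N9 bond order of 1.25. Where, then, does the top lie between chain and ring? The blind forecast that the transition state would be late does not hold: the transition state is central.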